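Which bonds have to be made and broken between the labelled atoms of `C[C:6]#[N+:3][N-:5][C:7](c1ccc(F)cc1)=[CH2:8]>>C[C:6]1=[N:3][N:5]=[C:7](c2ccc(F)cc2)[CH2:8]1`? As drawn, from left to right, this step is a 1,5-electrocyclisation of an N-vinyl nitrile imine.

Take the left side of the arrow. What do you have there? An open chain whose reacting atoms run C6, N3, N5, C7, C8. C6 carries a methyl group and is joined to N3 by a triple bond. N3 bears a formal positive charge, and its neighbour N5 bears a formal negative charge, so the molecule as a whole is neutral. N5 is joined by a single bond to C7. C7 carries a para-fluorophenyl group and is joined by a double bond to C8, a methylene end. Count the hydrogens on C8: two, and they stay there through the step.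

What has to be made? C6-C8 forms, and it links the two ends of the chain. What has to be broken outright? Nothing: every reacting atom stays joined to the neighbours it had. The other changes you can read off the drawing are changes of order. C6-N3 drops from a triple to a double bond. N5-C7 rises to a double bond. C7-C8 drops to a single bond. The methyl group and the para-fluorophenyl group take no part: none of their bonds stands among those that change.

What stands on the right of the arrow? A five-membered ring of C6, N3, N5, C7 and C8, closed by the new bond C6-C8. C8 is now a ring methylene between C6 and C7, and neither nitrogen bears a formal charge.

Both barriers count from the reactant at its lowest located minimum, at B3LYP-D3(BJ)/def2-SVP in the gas phase, with geometries and harmonic frequencies of that level; in this class one molecule passes through the saddle point. Vibrations keep half a quantum each even at absolute zero: the zero-point energy; its change on the way to the saddle point goes into the barrier. In electronic energy 16.8 kcal/mol, with zero-point energy 16.0 kcal/mol: this reaction's correction comes to -0.8 kcal/mol. Over 99 counted reactions of the class: a median of -0.7 kcal/mol, -0.8 kcal/mol to -0.5 kcal/mol for four in five. For a further reaction of the class: its electronic barrier less 0.7 kcal/mol, margin 0.2 kcal/mol: enough in at least four of five counted reactions. Here: 16.8 kcal/mol less 0.7 kcal/mol leaves 16.1 kcal/mol, against 16.0 kcal/mol computed: 0.1 kcal/mol apart, inside the margin.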